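`O=C(C(F)(F)F)[C:8]#[N+:3][S-:1].C1C[C:9](=[O:7])CCO1`

The bonds to be made are C8-C9 and S1-O7, and the drawing marks none as broken outright: `O=C(C(F)(F)F)[C:8]#[N+:3][S-:1].C1C[C:9](=[O:7])CCO1>>O=C(C(F)(F)F)[C:8]1=[N:3][S:1][O:7][C:9]12CCOCC2`. The step drawn here, read from left to right, is a 1,3-dipolar cycloaddition of a nitrile sulfide to a carbonyl group. This way round is one of two ways in which these two partners could add; calculation alone does not settle which way such partners take in an experiment. Two molecules stand on the left. The first, `O=C([C:8]#[N+:3][S-:1])C(F)(F)F`, is the nitrile sulfide, drawn with a triple bond C8-N3, with S1 as its terminal atom, a formal positive charge on N3 and a formal negative charge on S1. At the other end of the chain, C8 carries a trifluoroacetyl group. The second molecule, `[O:7]=[C:9]1CCOCC1`, is a cyclic ketone: a six-membered ring with one oxygen atom among its members and one ketone group. Its ketone group supplies the other two reacting atoms, the carbonyl carbon C9 and the carbonyl oxygen O7, joined by a double bond. One molecule stands on the right, `O=C([C:8]1=[N:3][S:1][O:7][C:9]12CCOCC2)C(F)(F)F`. The new bond C8-C9 joins the carbon end of the nitrile sulfide to the carbonyl carbon, and the new bond S1-O7 joins the sulfur end to the carbonyl oxygen. C8-N3, triple on the left, is drawn double on the right. C9-O7 drops to a single bond. N3 and S1 bear no formal charge on the right. The product contains a new five-membered ring made of one oxygen, one sulfur, one nitrogen and two carbon atoms. C9 belongs to that ring and to the ring of the ketone, and it is a spiro centre. Both reaction energies are differences between the separate, relaxed molecules of the two sides, product side less reactant side; everything here is at B3LYP-D3(BJ)/def2-SVP in the gas phase, the geometries and harmonic frequencies too; throughout this class two molecules become one. This step's reaction energy is -21.0 kcal/mol in electronic energy and -18.0 kcal/mol with zero-point energy: a correction of +3.0 kcal/mol. Every vibration keeps some energy even at absolute zero, its zero-point energy; two molecules end as one, so free motion has turned into further vibrations, and the product side holds more zero-point energy. Taking every class together, over 22,029 computed steps in which two molecules become one, none larger than 28 non-hydrogen atoms, the corrections centre on a median of +4.5 kcal/mol, with four in five between +3.4 kcal/mol and +5.6 kcal/mol; a step of an unknown class can go by this: add 4.5 kcal/mol to its electronic reaction energy, give or take 1.1 kcal/mol. That margin comes from the classes counted, most of them cycloadditions, and holds less often outside them. Narrowed to this class (63 counted steps) the median correction is +3.7 kcal/mol and four in five fall between +3.1 kcal/mol and +4.6 kcal/mol; the step told here stands under that range. The finer rule puts the reaction energy with zero-point energy of a further step of the class at its electronic reaction energy plus 3.7 kcal/mol, margin 0.9 kcal/mol, as far as that range reaches from the median; such a margin covers the correction alone and says nothing of how accurate either reaction energy is. For this step the coarser estimate is -16.5 kcal/mol, the computed value -18.0 kcal/mol: 1.5 kcal/mol away, outside the coarser rule's margin of 1.1 kcal/mol. With the class known, -21.0 kcal/mol plus 3.7 kcal/mol comes to -17.3 kcal/mol, which leaves 0.7 kcal/mol to the computed -18.0 kcal/mol, inside the class's margin of 0.9 kcal/mol; of the two the class's rule lands nearer; since the class's margin is the longer side of the class's range, a step beyond the end nearer the median can still lie inside that margin. With the geometries unchanged, a better level, ωB97M-V/def2-TZVP, gives this step an electronic reaction energy of -33.8 kcal/mol.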